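`CCC(=O)c1cccc([C:1]#[N+:2][S-:5])c1.Br[C:3]#[CH:9]`

The bonds to be made and broken lie among the labelled atoms C1, N2, S5, C3 and C9 in `CCC(=O)c1cccc([C:1]#[N+:2][S-:5])c1.Br[C:3]#[CH:9]>>CCC(=O)c1cccc(-[c:1]2[n:2][s:5][cH:9][c:3]2Br)c1`. The step drawn here, read from left to right, is a 1,3-dipolar cycloaddition of a nitrile sulfide to an alkyne.

Two molecules stand on the left. The first, `CCC(=O)c1cccc([C:1]#[N+:2][S-:5])c1`, is a benzene ring with two groups meta to each other: a propanoyl ketone and the nitrile sulfide. In the nitrile sulfide, C1 is bonded to the benzene ring and triple-bonded to N2, and N2 carries the terminal S5. The drawing puts a formal plus charge on N2 and a formal minus charge on S5. The second molecule, `[CH:9]#[C:3]Br`, is bromoacetylene, a two-carbon alkyne. Its triple bond joins C3, which carries the bromine, to C9, which carries the hydrogen.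

Two new bonds form. C1-C3 ties the nitrile sulfide carbon to the bromine-bearing alkyne carbon, and S5-C9 ties the sulfur to the hydrogen-bearing alkyne carbon. No bond breaks in the drawing. The triple bonds C1-N2 and C3-C9 each stand on the right as a bond of the new ring.

The right side holds a single molecule, `CCC(=O)c1cccc(-[c:1]2[n:2][s:5][cH:9][c:3]2Br)c1`, an isothiazole carrying the bromine and the ketone-bearing benzene ring on neighbouring carbons. Its five-membered ring runs C1, N2, S5, C9, C3 and back to C1. The formal charges of the left side are gone from this drawing.

All energies are electronic energies in the gas phase; a reaction energy is the difference between the separate, relaxed molecules of the two sides; one set of geometries, optimised at B3LYP-D3(BJ)/def2-SVP, serves both levels. For this step the calculation gives a reaction energy of -83.9 kcal/mol at M06-2X/def2-TZVP and of -91.2 kcal/mol at ωB97M-V/def2-TZVP; the shift is -7.3 kcal/mol. In this class, with 396 steps counted, the median shift is -6.8 kcal/mol, with eight of ten between -7.8 kcal/mol and -5.9 kcal/mol; this step, one of those counted, lies inside that span. For a further step of this class, take 6.8 kcal/mol off its reaction energy at M06-2X/def2-TZVP to estimate the one at ωB97M-V/def2-TZVP; the margin is 1.0 kcal/mol, as far as that span reaches from the median; such a margin covers the move from one level to the other and says nothing of the error left at the second. This step by the rule: -83.9 kcal/mol less 6.8 kcal/mol comes to -90.7 kcal/mol; the value computed at ωB97M-V/def2-TZVP is -91.2 kcal/mol, 0.5 kcal/mol away, inside the margin.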